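What happens to this tetrazole when it reacts, and how high is its barrier?

Look at what sits on the ring in the reaction as drawn, `CC(=O)N(C)c1ccccc1-[c:1]1[n:7][n:4][n:9](C)[n:8]1>>CC(=O)N(C)c1ccccc1[C:1]#[N+:8][N-:9]C.[N:7]#[N:4]`: C1 carries a benzene ring and N9 carries a methyl group. The step drawn here, read from left to right, is a loss of dinitrogen from a 2,5-disubstituted tetrazole to a nitrile imine.

The tetrazole is a five-membered ring of one carbon and four nitrogens, and read round the ring the atoms run C1, N7, N4, N9, N8 and back to C1. The two substituted ring atoms, C1 and N9, are separated by N8 on one side and by N7 and N4 on the other. The benzene ring holds a second substituent on the carbon next to the one bonded to C1: an amide nitrogen that carries a methyl group and an acetyl group. That amide group lies outside the bonds that change, and it is drawn identically on both sides of the arrow. The tetrazole as drawn carries no formal charge.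

Now the bonds. Two ring bonds break: C1-N7 and N9-N4. These two breaks lie on either side of the pair N7 and N4, and that pair is released as one molecule, dinitrogen, `[N:7]#[N:4]`, in which N4-N7 is drawn as a triple bond. Neither product holds a bond between atoms that were unbonded in the tetrazole. The five-membered ring is gone, and the other three ring atoms remain as an open chain, C1, N8, N9, in `C[N-:9][N+:8]#[C:1]c1ccccc1N(C)C(C)=O`. There C1-N8 is drawn as a triple bond, N8 bears a formal positive charge, and N9 bears a formal negative charge beside its methyl group. The two formal charges cancel, so the nitrile imine is neutral overall, as the tetrazole was.

Both barriers count from the reactant at its lowest located minimum, at B3LYP-D3(BJ)/def2-SVP, with geometries and harmonic frequencies of that level, as an ideal gas at 298.15 K and 1 atm; in this class one molecule passes through the saddle point. The Gibbs free energy of activation is the electronic barrier plus the changes in zero-point energy and thermal enthalpy, plus the entropy term, which is minus the temperature times the change in entropy. This reaction's barrier: 42.3 kcal/mol in electronic energy, 37.9 kcal/mol in free energy; the correction is -4.4 kcal/mol. The entropy term alone comes to -1.3 kcal/mol: a single molecule keeps its translation and nearly all its rotation on the way to the saddle point. Four in five of 197 counted reactions of the class show a correction from -5.0 kcal/mol to -4.1 kcal/mol, median -4.7 kcal/mol; here it lies inside that range. Among these reactions a correction of -4.7 kcal/mol brought the electronic barrier to the one in free energy, within a margin of 0.6 kcal/mol, in at least four cases in five. Here: 37.6 kcal/mol with the median correction, 37.9 kcal/mol by the calculation: 0.3 kcal/mol apart, inside the margin.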